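The forecaster reasoned on first sight that this four-membered lactone ring should come apart into two small molecules. What is drawn is `C[Si](C)(C)O[C@@H:5]1[CH2:6][O:7][C:1]1=O`: a ring of C1, C5, C6 and O7, with a trimethylsilyloxy group on C5 and an exocyclic carbonyl oxygen on C1. The products are the ketene `C[Si](C)(C)O[CH:5]=[C:1]=O` and formaldehyde, `[CH2:6]=[O:7]`. Two ring bonds break, C5-C6 and O7-C1. C5-C1 rises to a double bond, and C6-O7 rises to a double bond.

How far should each ring bond stretch on the way to the saddle point? The forecaster judged C5-C6 to be the weaker and more polarizable link. It reasoned that the silyloxy oxygen on C5 would assist that cleavage. The forecaster thought that O7-C1 would resist stretching as part of an ester reinforced by its carbonyl. The forecaster pictured C5-C6 as far advanced at the saddle point and O7-C1 as only moderately lengthened.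

And what would the whole event cost? The forecaster argued that two sigma bonds would be traded for the pi bonds of the two products at a net cost. It concluded that the saddle point should lie late and resemble the separating fragments. It reasoned that the barrier should exceed the reaction energy by the cost of the reverse cycloaddition. The forecaster assumed that the silyloxy group would lower the barrier relative to a bare lactone.

Is there one saddle point to examine at all? The search ends at a structure with a single imaginary frequency of 329i cm-1. The path has a single stage.

What has to be known next is the geometry of that structure. The intact ring has a C5-C6 distance of 1.54 Å at the reactant end of the path, and the optimised saddle point has a C5-C6 distance of 2.51 Å at the transition state. The forecast of 2.15 Å for C5-C6 was 0.36 Å too short. The ring carbon-oxygen bond offers the same two readings, with an O7-C1 distance of 1.36 Å at the reactant end of the path and an O7-C1 distance of 1.89 Å at the transition state. The forecast of 1.85 Å for O7-C1 was 0.04 Å too short, which counts as a hit. And the motion that carries the structure across the saddle point? Of the stretching of the two breaking bonds in the imaginary mode, O7-C1 makes up 82%.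

Distances alone leave open where the electrons have gone, so a measure of bonding is needed. Here the bond orders are of Wiberg's kind, in the IAO basis and the charges are IAO charges, at B3LYP-D3(BJ)/def2-SVP. What happens to the charges on the two carbons of the breaking carbon-carbon bond? C5 carries 0.03 e on C5 at the reactant end of the path, against -0.09 e on C5 at the transition state. C6 carries -0.05 e on C6 at the reactant end of the path, against 0.08 e on C6 at the transition state.

How much bonding remains in the ring bonds? The saddle point has a C5-C6 bond order of 0.20 and an O7-C1 bond order of 0.35. The two bonds that gain order show a C5-C1 bond order of 1.42 and a C6-O7 bond order of 1.58. C5-C6 stands at 80% of its change in bond order. O7-C1 stands at 68% of its change in bond order. On average the two breaking bonds stand at 74% of their change in bond order. The calculation also assigns a synchronicity of 0.92 at the transition state. The blind forecast that the transition state would be late holds: the transition state is late.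

That leaves the energy, and a convention has to be fixed for it: unless something else is named, an energy here is an electronic energy at PBE0-D3(BJ)/def2-SVP on geometries from B3LYP-D3(BJ)/def2-SVP in the gas phase, and a barrier is counted from the minimum at the reactant end of the path. What separates the two ends of the path? The fragmentation carries a 51.3 kcal/mol reaction energy in electronic energy between the minima at the two ends of the path at PBE0-D3(BJ)/def2-SVP//B3LYP-D3(BJ)/def2-SVP in the gas phase. Does a surrounding medium shift the climb? Going from the gas phase to the SMD (solvation model based on density) continuum model of acetonitrile at B3LYP-D3(BJ)/def2-SVP, in electronic energy, raises the barrier, counted from the reactant at its lowest located minimum, by 1.2 kcal/mol. Going from the gas phase to a conductor-like polarizable continuum model of acetonitrile at B3LYP-D3(BJ)/def2-SVP, in electronic energy, moves the barrier, counted from the reactant at its lowest located minimum, by 0.3 kcal/mol, which counts as about the same. How high is the barrier itself, and how much does it depend on the method? With the saddle point and the minima on both sides kept as optimised at B3LYP-D3(BJ)/def2-SVP, the barrier in electronic energy above the minimum at the reactant end of the path in the gas phase comes to 53.7 kcal/mol at B3LYP-D3(BJ)/def2-SVP, 54.8 kcal/mol at B3LYP/6-31G(d), 58.4 kcal/mol at PBE0-D3(BJ)/def2-TZVP, 59.7 kcal/mol at ωB97M-V/def2-TZVP and 61.2 kcal/mol at PBE0-D3(BJ)/def2-SVP. The blind forecast of 47.0 kcal/mol for the barrier in electronic energy above the minimum at the reactant end of the path at PBE0-D3(BJ)/def2-SVP//B3LYP-D3(BJ)/def2-SVP in the gas phase was 14.2 kcal/mol too low.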